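How far along its path does the saddle point of the step `C[N-:3][N+:5]#[C:2]c1ccc(F)cc1.Br[C:6]#[CH:1]>>C[n:3]1[n:5][c:2](-c2ccc(F)cc2)[c:6](Br)[cH:1]1` lie, and where does that place it among the steps of its class?

Two bonds have to be made, C2-C6 and N3-C1, and no bond has to be broken. C2-C6 forms between the carbon end of the nitrile imine and the bromine-bearing carbon of the alkyne. N3-C1 forms between the methyl-bearing nitrogen and the alkyne carbon that carries hydrogen. Two further bonds change in order: C2-N5, drawn as a triple bond in `C[N-][N+]#Cc1ccc(F)cc1`, and C6-C1, drawn as a triple bond in `C#CBr`, both appear as ring bonds in `Cn1cc(Br)c(-c2ccc(F)cc2)n1`. The step drawn here, read from left to right, is a 1,3-dipolar cycloaddition of a nitrile imine to an alkyne.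

The nitrile imine is an open chain of three reacting atoms. N3 stands at one end and carries the formal negative charge, N5 stands in the middle and carries the formal positive charge, and C2 stands at the other end. A methyl group sits on N3. N5 bears no substituent and is bonded only to N3 and C2. C2 bears a para-fluorophenyl group, and the fluorine stands on the benzene ring opposite the point where that ring is attached to C2. The alkyne has two carbons. C6 bears a bromine atom, C1 bears a hydrogen atom, and neither carries any other substituent.

The step thus joins the aryl-bearing C2 to the bromine-bearing C6, and the methyl-bearing N3 to the hydrogen-bearing C1. In the product the five atoms N3, N5, C2, C6 and C1, read round in that order, make up a pyrazole ring, and the molecule is drawn with no formal charges. Every substituent stays on its atom: the methyl group on N3, the para-fluorophenyl group on C2, the bromine on C6 and the hydrogen on C1. The aryl group and the bromine therefore stand on neighbouring ring carbons, and the methyl group and the hydrogen stand on neighbouring ring atoms. N5 is the second ring nitrogen and remains unsubstituted.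

Counted from the complex of the two partners, the energies are electronic, at B3LYP-D3(BJ)/def2-SVP in the gas phase; how far a bond has come is measured by the share made of its change in Wiberg bond order from end to end of the path. The barrier comes to 10.5 kcal/mol, the reaction energy to -110.0 kcal/mol. The saddle point has C2-C6 at 2.41 Å (bond order 0.19) and N3-C1 at 2.41 Å (bond order 0.19). At the saddle point the two forming bonds have come 15% of their way on the mean; its class, 149 steps computed alike, has a median of 15%, with eight of ten from 13% to 17%: this step lies inside that span. Up to a reaction energy of -107.9 kcal/mol, their median, these steps make up the more downhill half, with saddle points at a median of 14%; the other half at 16%: 2 points apart, the more downhill half the less far along, but step by step the tie is weak (a correlation of +0.44 between reaction energy and progress; under +0.50): in this class the two halves do not part clearly; this step is of the more downhill half. Three classes computed alike, in the order of their median reaction energies, each with that median and with the median of how far the bonds have come at its saddle points: this step's class, 149 steps: -107.9 kcal/mol, 15%; a ring closure of an alpha-diazoimine to a 1,2,3-triazole, 54 steps: -22.4 kcal/mol, 20%; a [2+2] cycloreversion of a cyclobutanone to a ketene and an alkene, 32 steps: +22.7 kcal/mol, 52%. Within 2 points of the median of this step's class: there lie eight of ten or more of its steps, and so much a next step of the class has to allow for.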